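`C[S@@:4]([CH2:9][CH3:1])=[N:3]S(=O)(=O)c1cccc(Cl)c1`

H1-N3 to make, H1-C1 and C9-S4 to break: these are the bonds to find in `C[S@@:4]([CH2:9][CH3:1])=[N:3]S(=O)(=O)c1cccc(Cl)c1>>[CH2:1]=[CH2:9].C[S:4][NH:3]S(=O)(=O)c1cccc(Cl)c1`. As drawn, from left to right, this step is a syn elimination of a sulfilimine over five centres, the nitrogen taking the beta hydrogen, giving an alkene and a sulfenamide.

The left side is one molecule, the sulfilimine, drawn with a defined configuration at S4. A methyl group sits on S4, and a double bond joins S4 to N3. The ethyl group on S4 is attached through C9, a methylene carbon, and its other end, C1, is a methyl carbon with H1 as one of its three hydrogens. N3 carries no hydrogen on this side; it bears an arylsulfonyl group whose ring has a chlorine meta to the sulfonyl group.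

The right side is two molecules. One is ethene, built from C1 and C9, each with two hydrogens. H1-C1 is lost from the methyl end, C9-S4 breaks at the other carbon, and C1-C9 rises to a double bond. Once C9-S4 is gone, no bond connects the two carbons to the sulfur-nitrogen fragment. The second molecule is the sulfenamide. H1-N3 is the new bond there, and N3 now carries a hydrogen beside its sulfonyl group. H1 is the one atom that starts on the carbon fragment and ends on the nitrogen fragment. The link between S4 and N3 is drawn single on this side, and S4 has no configuration marked. Neither side shows a formal charge.

Both reaction energies are taken between the separate, relaxed molecules of the two sides, the reactant side's energy being taken off the product side's; the level is B3LYP-D3(BJ)/def2-SVP in the gas phase, for geometries and harmonic frequencies too; throughout this class one molecule becomes two; free energies are for ideal gases at 298.15 K, each species at 1 atm. This step's reaction energy is 0.9 kcal/mol in electronic energy and -12.9 kcal/mol in free energy: a correction of -13.8 kcal/mol. The entropy term alone comes to -11.6 kcal/mol: two molecules move and turn freely where one did, and what was vibration is now free motion; the rest of the correction, -2.2 kcal/mol, is zero-point energy and thermal enthalpy. Over 8,144 computed steps of every class in which one molecule becomes two (up to 24 non-hydrogen atoms), around a median of -15.1 kcal/mol, four in five of the corrections lie from -17.1 kcal/mol to -13.3 kcal/mol; a step of an unknown class can go by this: take 15.1 kcal/mol off its electronic reaction energy, give or take 2.0 kcal/mol. That margin comes from the steps counted, most of which lose a small molecule, and does not hold for every class: many steps that split a molecule take off about 18 kcal/mol. In this class by itself 39 steps are counted: a median correction of -14.2 kcal/mol, with four in five from -15.4 kcal/mol to -13.5 kcal/mol; this step lies inside that range. The reaction energy in free energy of a further step of this class is estimated by its electronic reaction energy less 14.2 kcal/mol, the margin being 1.2 kcal/mol, that range's farthest reach from its median; neither margin says how accurate a reaction energy is at this level: each measures the spread of the correction. Worked on this step, the rule by the count of molecules gives -14.2 kcal/mol; computed: -12.9 kcal/mol; 1.3 kcal/mol apart, inside the count's margin of 2.0 kcal/mol. The class's rule, worked likewise: 0.9 kcal/mol less 14.2 kcal/mol gives -13.3 kcal/mol, 0.4 kcal/mol from the computed -12.9 kcal/mol, inside the class's margin of 1.2 kcal/mol; on this step the class's rule is the closer of the two.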